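What can be read off the drawings, with nothing yet taken on trust? In `C[N:9]=[N+:2]=[N-:5]` a methyl group sits on N9, N2 stands in the middle of the nitrogen chain, and N5 is the terminal nitrogen, carrying no group at all. In `CC(=O)O[CH:8]=[CH2:1]` the two alkene carbons differ as well: C8 carries the oxygen of the acetate group, and C1 is a methylene end. Neither molecule, then, has two identical ends, so the two can be joined in two distinct ways.

One way is drawn as `C[N:9]=[N+:2]=[N-:5].CC(=O)O[CH:8]=[CH2:1]>>CC(=O)O[C@H:8]1[N:5]=[N:2][N:9](C)[CH2:1]1`. Here N9-C1 forms and N5-C8 forms, giving `CC(=O)O[C@@H]1CN(C)N=N1`, and the name of this route is the substituted carbon at terminal nitrogen path. The other way is drawn as `C[N:9]=[N+:2]=[N-:5].CC(=O)O[CH:8]=[CH2:1]>>CC(=O)O[C@H:8]1[N:9](C)[N:2]=[N:5][CH2:1]1`. Here N9-C8 forms and N5-C1 forms, giving `CC(=O)O[C@@H:8]1[CH2:1][N:5]=[N:2][N:9]1C`, and its name is the substituted carbon at substituted nitrogen path. Each product as drawn holds a five-membered ring. In both, the alkene link C1-C8 drops to a single bond, and N9-N2 drops to a single bond.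

The drawings settle nothing further, and several things remain open. What do the new bonds measure at each transition state? How high does each transition state stand? Which product lies deeper? Do the reacting atoms carry different charges on the two routes?

A convention belongs here, ahead of any talk of charge or progress: bond orders are Wiberg bond orders in the IAO basis and charges are IAO charges, at B3LYP-D3(BJ)/def2-SVP. At each transition state the reacting atoms form a ring of five atoms, and the distances across that ring are the plain thing to ask for. The optimised structure of the opening route has 2.11 Å for N9-C1 and 2.17 Å for N5-C8 at the transition state of the substituted carbon at terminal nitrogen path. Its rival has 2.14 Å for N9-C8 and 2.11 Å for N5-C1 at the transition state of the substituted carbon at substituted nitrogen path.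

Distances say nothing yet about energy, and energy needs its own terms: unless the sentence names something else, read every energy as electronic energy at ωB97M-V/def2-TZVP on geometries from B3LYP-D3(BJ)/def2-SVP in the gas phase and every barrier as measured from the separated molecules. How high, then, do the two saddle points stand over the common starting molecules? From the substituted carbon at terminal nitrogen path to the substituted carbon at substituted nitrogen path the barrier in electronic energy above the separated molecules at ωB97M-V/def2-TZVP//B3LYP-D3(BJ)/def2-SVP in the gas phase goes down by 2.5 kcal/mol, from 20.7 kcal/mol to 18.2 kcal/mol. What verdict goes with those two barriers? The substituted carbon at substituted nitrogen path is favoured over the substituted carbon at terminal nitrogen path, of the paths computed.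

A sceptic now asks what actually differs between the two transition states. Do they sit at different places along their paths? The transition state is early in both paths. Within the opening route, how do the two new bonds stand against each other? N9-C1 and N5-C8 are about equally far along at the transition state of the substituted carbon at terminal nitrogen path.

Next come the charges, atom by atom. What does the methyl-bearing nitrogen carry? The charge on N9 at the transition state of the substituted carbon at terminal nitrogen path, -0.18 e, is more positive than that at the transition state of the substituted carbon at substituted nitrogen path, -0.21 e. And the terminal nitrogen? The charge on N5 at the transition state of the substituted carbon at terminal nitrogen path, -0.19 e, and that at the transition state of the substituted carbon at substituted nitrogen path, -0.17 e, are about the same. What of the alkene carbons? The calculation has -0.28 e on C1 at the transition state of the substituted carbon at terminal nitrogen path and 0.02 e on C8. At the rival saddle point the same pair of atoms carries -0.32 e on C1 at the transition state of the substituted carbon at substituted nitrogen path and 0.08 e on C8.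

Two questions remain. What do the finished rings show? The reaction energy in electronic energy between the separate, relaxed molecules of the two sides at ωB97M-V/def2-TZVP//B3LYP-D3(BJ)/def2-SVP in the gas phase on the substituted carbon at terminal nitrogen path, -31.4 kcal/mol, is higher than that on the substituted carbon at substituted nitrogen path, -36.1 kcal/mol. And what does the method that supplied the geometries give for the barriers? The barrier in electronic energy above the separated molecules at B3LYP-D3(BJ)/def2-SVP in the gas phase on the substituted carbon at substituted nitrogen path, 12.2 kcal/mol, is lower than that on the substituted carbon at terminal nitrogen path, 14.7 kcal/mol.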